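`N#[C:5][C:9](=[O:1])[C:8](N)=[C:2](N)N`

Let us draw the ring on the board: four atoms, C5, C9, C8 and C2, and every bond between carbons that changes lies on it. The starting structure is `N#[C:5][C:9](=[O:1])[C:8](N)=[C:2](N)N`. C5 is the carbon of the cyano group, and it hangs on the carbonyl carbon C9, which carries O1. C9 is joined to C8, which bears one amino group, and C8 is double-bonded to C2, which bears two amino groups. The product is `N#[C:5][C:2](N)(N)[C:8](N)=[C:9]=[O:1]`. There the cyano group stands on C2, and C9 is left with only two neighbours, C8 and O1, each drawn with a double bond.

So we can write the bookkeeping straight from the two drawings. C9-C5 breaks. C2-C5 forms. C8-C2 drops to a single bond, and C9-C8 rises to a double bond. The cyano group travels across the ring from one end of a three-carbon chain to the other, and C8 stays in the middle as the pivot of the chain.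

What do we want to know? Where on the way does the energy reach its top, and how high is that top? What do the two bonds to C5 look like at that place? And does C5 let go of C9 while it takes hold of C2, or do the two events come one after the other?

We need two conventions on the board to go on. For the bonds, bond orders are Wiberg bond orders in the IAO basis and charges are IAO charges. For the energies, the level is B3LYP-D3(BJ)/def2-SVP in the gas phase and the energies are given in electronic energy, unless something else is named; a barrier is counted from the minimum at the reactant end of the path.

Now we walk along the path from the reactant end and stop where the energy tops out. The thing to look at there is C5 between its two partners: how long each contact is, and what bond order each one carries. The calculation places that spot as follows: 65% into the stretch of the path in which the bonds change, the electronic energy at B3LYP-D3(BJ)/def2-SVP in the gas phase stands at 57.0 kcal/mol above the minimum at the reactant end of the path; C2-C5 is 2.06 Å long (bond order 0.39), C9-C5 is 2.31 Å long (0.17). For the height of the step the calculation gives a barrier in electronic energy above the minimum at the reactant end of the path at B3LYP-D3(BJ)/def2-SVP in the gas phase that comes to 57.0 kcal/mol. On the same geometries, a second functional with a bigger basis gives a barrier in electronic energy above the minimum at the reactant end of the path at ωB97M-V/def2-TZVP//B3LYP-D3(BJ)/def2-SVP in the gas phase that comes to 53.6 kcal/mol.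

Next we go on toward the product end and stop close to the end of the stretch. Again we keep our eyes on C5 and ask what is left of its old contact to C9, what the new contact to C2 has become, and where the energy stands. In the calculation, 96% into the stretch of the path in which the bonds change, the electronic energy at B3LYP-D3(BJ)/def2-SVP in the gas phase stands at 46.1 kcal/mol above the minimum at the reactant end of the path; C2-C5 is 1.66 Å long (bond order 0.84), C9-C5 is 2.51 Å long (0.03).

That leaves the question of sequence for the two bonds to C5, and on that the calculation is plain: along the path C2-C5 lags behind C9-C5.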